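`CC(C)O[C:9](=[CH2:7])[CH-:5][N+:4](C)=[CH2:2]>>CC(C)O[C:9]1=[CH:5][N:4](C)[CH2:2][CH2:7]1`

`CC(C)(C)O[C:9](=[CH2:7])[CH-:5][N+:4](C)=[CH2:2]>>CC(C)(C)O[C:9]1=[CH:5][N:4](C)[CH2:2][CH2:7]1`

The two reactions drawn here belong to one class: read from left to right, each is a 1,5-electrocyclisation of a C-vinyl azomethine ylide.

The single change between the two structures is the group on C9: the isopropoxy member carries an isopropoxy group there, the tert-butoxy member a tert-butoxy group. Everything else in the two reactants is drawn alike. Each reactant is an open chain of five atoms, C2, N4, C5, C9 and C7, with a methyl group on N4. N4 bears a formal positive charge and is double-bonded to the methylene carbon C2. C5 bears one hydrogen and a formal negative charge, and it links N4 to C9. C9 is double-bonded to the terminal methylene carbon C7. In both reactions the two chain ends join: C2-C7 forms, and no bond breaks. In the same step, N4-C2 drops to a single bond, C9-C7 drops to a single bond, and C5-C9 rises to a double bond. The formal charges on N4 and C5 disappear. C9 acquires no new neighbour, while C7, bonded to it, gains the new bond; the changed group therefore sits next to an atom that gains a bond. Each product is a neutral five-membered ring of N4, C2, C7, C9 and C5 that keeps the methyl group on N4 and the member's own group on C9.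

The level B3LYP-D3(BJ)/def2-SVP and the gas phase apply to every barrier here; the two barriers have the same kind of zero: the reactant at its lowest located minimum; the geometries come from B3LYP-D3(BJ)/def2-SVP for both kinds of energy, the harmonic frequencies from the same level; no lower barrier is named where the two lie within 1.0 kcal/mol; the free energies are for 298.15 K, each molecule taken as an ideal gas at 1 atm. The isopropoxy member comes to a barrier of 11.3 kcal/mol in electronic energy, the tert-butoxy member to one of 10.1 kcal/mol; between the two lies a gap of 1.2 kcal/mol, the tert-butoxy member being the lower. The barriers in free energy are 11.7 kcal/mol for the isopropoxy member and 10.4 kcal/mol for the tert-butoxy member: the tert-butoxy member has the lower barrier, by 1.3 kcal/mol. With the change of the kind of energy the isopropoxy member's barrier moves by +0.4 kcal/mol and the tert-butoxy member's by +0.3 kcal/mol; with its sign, as the tert-butoxy member's barrier less the isopropoxy member's, the gap reads -1.2 kcal/mol and then -1.3 kcal/mol: a move of 0.1 kcal/mol. For the 141 pairs counted in this class, which 99 reactions make up, the median size of a barrier's move is 0.3 kcal/mol, that of a gap's move 0.3 kcal/mol; 0.5 kcal/mol or less is the move of eight gaps in ten; among the 72 pairs with a called gap in electronic energy the order is the same in free energy for 69, the other way round for none and too close to call for 3; this pair is among those counted. Should a further pair of this class come up, the gap in electronic energy carries over to free energy as it is, within 0.5 kcal/mol in eight cases of ten; a barrier's own median move, 0.3 kcal/mol, does not exceed a gap's 0.3 kcal/mol; none of these numbers says how accurate the harmonic treatment is. This pair's gap moves by 0.1 kcal/mol, within the allowance of 0.5 kcal/mol; the order of the two holds, with the tert-butoxy member the lower in electronic energy as in free energy.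

How often such an estimate holds was counted on some computed cases of the class; for further cases it may hold less often.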